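Could you take me through `C/[C:9](=[CH:4]/[CH:7]=[N:3]/C(F)(F)F)[O:2][SiH:6](C)C>>C[C:9](/[CH:4]=[CH:7]\[N:3](C(F)(F)F)[SiH:6](C)C)=[O:2]`: which bonds have to be made and broken, and what is each molecule?

N3-Si6 has to be made and O2-Si6 has to be broken. As drawn, from left to right, this step is a 1,5-shift of a silyl group from oxygen to nitrogen.

The molecule on the left is an open chain, a silyl enol ether and an imine in one: O2 is a single-bonded oxygen on C9, C9 and C4 are joined by a carbon-carbon double bond, and C7 and N3 by a carbon-nitrogen double bond. Si6 is a silicon atom that carries one hydrogen and two methyl groups. N3 carries a trifluoromethyl group, and C9 carries a methyl group. C4 and C7 each carry one hydrogen. The molecule on the right is an enaminone, also an open chain, with a methyl ketone at C9 and Si6 on N3, a tertiary amine nitrogen. The drawn bonds along the chain change too: C9-O2 rises to a double bond, C4-C9 drops to a single bond, C7-C4 rises to a double bond, and N3-C7 drops to a single bond. Neither side carries a formal charge.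

The class is one in which one molecule becomes another; a single level serves throughout, B3LYP-D3(BJ)/def2-SVP in the gas phase, for geometries and harmonic frequencies too; each reaction energy is the difference between the reactant and the product, each at its lowest located minimum: what the product side has, less what the reactant side has. A correction of +0.3 kcal/mol leads from this step's reaction energy of 2.1 kcal/mol in electronic energy to 2.4 kcal/mol with zero-point energy. Zero-point energy is what vibrations hold even at absolute zero; as many molecules leave as entered, and what changes is how stiff the vibrations are. Leaving the class aside and counting all 14,077 computed steps in which one molecule becomes another, none larger than 26 non-hydrogen atoms, the corrections centre on a median of 0.0 kcal/mol, with four in five between -0.9 kcal/mol and +1.8 kcal/mol; a step of an unknown class can go by its electronic reaction energy alone, give or take 1.8 kcal/mol. Among 66 counted steps of this class the median correction is +0.7 kcal/mol; +0.3 kcal/mol to +1.0 kcal/mol holds four in five; this step's own correction lies at the lower end of that range. The finer rule puts the reaction energy with zero-point energy of a further step of the class at its electronic reaction energy plus 0.7 kcal/mol, margin 0.4 kcal/mol (how far that range reaches from its median); it is the correction's spread that the margin measures: how accurate the reaction energy is at this level is another matter. This step by the coarser rule: 2.1 kcal/mol unchanged, against 2.4 kcal/mol from the calculation, a gap of 0.3 kcal/mol, inside that rule's margin of 1.8 kcal/mol. By the class's rule the estimate is 2.1 kcal/mol plus 0.7 kcal/mol, or 2.8 kcal/mol: a gap of 0.4 kcal/mol to the computed 2.4 kcal/mol, inside that rule's margin of 0.4 kcal/mol; of the two the rule by the count of molecules lands nearer.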